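Bonds to make and break, read off the drawing `C1CCC([C:4]2=[CH:5][CH2:9]O[CH2:7]2)C1>>C1CCC([c:4]2[cH:5][cH:9]o[cH:7]2)C1.[H][H]`: H7-H9 forms, H7-C7 breaks, and C9-H9 breaks.

The step drawn here, read from left to right, is a loss of dihydrogen from a five-membered ring (a 1,4-elimination across the ring).

Start with the reactant. `[CH:5]1=[C:4](C2CCCC2)[CH2:7]O[CH2:9]1` is a dihydrofuran carrying a cyclopentyl group. Its five-membered ring runs from C4 to C5, on to C9, through the ring oxygen to C7, and closes back onto C4. The ring has one double bond, C4-C5. C4 bears the cyclopentyl group and has no hydrogen on it; C5 bears one hydrogen. C7 and C9 are the two ring carbons bonded to the oxygen, and each of them is a methylene carbon with two hydrogens. One hydrogen on each carbon is named here after that carbon, H7 on C7 and H9 on C9, and those two are the ones that leave. The other hydrogen on each stays in place. The atoms of the cyclopentyl group carry no labels, and none of its bonds is on the list of changes. The ring oxygen stays bonded to C7 and C9, and the ring stays closed.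

Three carbon-carbon bonds in the ring change order: C7-C4 rises to a double bond, C5-C9 rises to a double bond, and C4-C5 drops to a single bond. The ring product is `[cH:9]1[cH:5][c:4](C2CCCC2)[cH:7]o1`, a furan with the cyclopentyl group on C4, and C7 and C9 now bear one hydrogen each. The second product, `[H][H]`, is dihydrogen, made of H7 and H9.

B3LYP-D3(BJ)/def2-SVP, gas phase, for energies, geometries and harmonic frequencies alike; in this class one molecule passes through the saddle point, and both barriers count from the reactant at its lowest located minimum.

Zero-point energy is what a molecule's vibrations keep at absolute zero; a barrier takes in its change from starting point to saddle point.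

This reaction's barrier: 51.5 kcal/mol in electronic energy, 47.0 kcal/mol with zero-point energy; the correction is -4.5 kcal/mol.

159 reactions of the class are counted: their median correction is -4.6 kcal/mol, and four of five run from -5.1 kcal/mol to -4.5 kcal/mol.

What to try on a further reaction of the class: take off 4.6 kcal/mol, allow a margin of 0.5 kcal/mol; at least four cases in five stayed inside that.

51.5 kcal/mol less 4.6 kcal/mol leaves 46.9 kcal/mol; computed: 47.0 kcal/mol; the gap, 0.1 kcal/mol, lies inside the margin.

How often such an estimate holds was counted on some computed cases of the class; for further cases it may hold less often.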